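Bonds to make and break in `CCC[C:7]1=[C:2](C)[CH2:8][O:4][C:9](=O)[CH2:5]1>>CCC[C:7]([C:2](C)=[CH2:8])=[CH2:5].O=[C:9]=[O:4]`: C5-C9 and C8-O4 break, which takes the ring apart at two places. O4-C9 rises to a double bond in the carbon dioxide that leaves, with C9 keeping the carbonyl oxygen it carries in the ring. In the carbon fragment, C5-C7 and C2-C8 each rise to a double bond, and C7-C2 drops to a single bond. Now the starting molecule. It is a cyclic ester with a six-membered ring. Going round, the ring runs C7, C2, C8, O4, C9, C5 and back to C7. C9 is the carbonyl carbon, bonded to the ring oxygen O4 and to C5. C8 and C5 are both methylene carbons: C8 sits between C2 and O4, C5 between C9 and C7. The one double bond of the ring joins C7 and C2. Substituents, as drawn: C7 carries a propyl group and C2 a methyl group, and nothing else in the ring has a carbon group on it. The other product is an open-chain diene, with C5 and C8 now its two terminal methylene ends.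

Of this reaction's class 45 reactions are computed by us and summarised on a card (the numbers of one class's reactions, counted together); each is, as drawn, a retro-hetero-Diels-Alder loss of carbon dioxide from a 3,6-dihydro-2-pyranone to a diene; without exception they start from a 3,6-dihydro-2-pyranone with groups at positions 4 and 5, neither of them an aryl or hetaryl group; their size: 9 to 12 non-hydrogen atoms in all. Measured from the minimum at the reactant end of the path, every barrier here is an electronic energy at ωB97M-V/def2-TZVP//B3LYP-D3(BJ)/def2-SVP in the gas phase. Eight of ten barriers of the card lie between 36.4 kcal/mol and 50.5 kcal/mol; the median is 45.3 kcal/mol. As an estimate for a member left out, the median of the others has a mean absolute error of 3.3 kcal/mol; for 58% of the members it lies within two kcal/mol. The other members' median gives this reaction 45.4 kcal/mol. Calculated, this reaction's barrier is 43.5 kcal/mol. This reaction's barrier falls inside the span of eight of ten of the card's barriers. 1.9 kcal/mol too high: so the estimate came out, a miss smaller than the card's mean error of 3.3 kcal/mol. At the saddle point, eight of ten of the card's reactions show C5-C9 at 1.69 Å to 1.80 Å; estimate 1.75 Å, calculation 1.73 Å; eight of ten of the card's reactions show C8-O4 at 2.14 Å to 2.22 Å; estimate 2.18 Å, calculation 2.23 Å.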